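`O=C[C@H:2](F)[CH2:5][O:4][CH:6]=[O:9]`

On C2 of the reactant sit a fluorine, an aldehyde group and H2, and next door C5 is a methylene tied through O4 to the formyl carbon C6, as drawn in `O=C[C@H:2](F)[CH2:5][O:4][CH:6]=[O:9]>>[OH:9][CH:6]=[O:4].O=C[C:2](F)=[CH2:5]`.

As drawn, from left to right, this step is an ester pyrolysis (syn elimination of an acid from a carboxylic or carbonic ester).

Which bonds must change? H2 leaves C2 for O9. H2-O9 forms. H2-C2 and C5-O4 break. C2-C5 rises to a double bond, O4-C6 rises to a double bond, and C6-O9 drops to a single bond. The reacting atoms form a ring of six atoms at the transition state.

How high should the barrier be? The forecaster reasoned that the fluorine on C2 would make H2 more acidic and help its transfer. The same fluorine should destabilize positive charge building on C2 and C5. The aldehyde group should stabilize the alkene by conjugation with the new double bond, which should lower both the barrier and the reaction energy. The forecaster judged that the s-cis arrangement would sit a bit above the most favourable arrangement.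

And the energy of the whole step? The forecaster reasoned that giving up a carbon-oxygen bond and a carbon-hydrogen bond for an oxygen-hydrogen bond and a carbon-carbon pi bond would be uphill. Conjugation with the aldehyde should pull that cost down.

What does the calculation say of the saddle point? Here the level is ωB97M-V/def2-TZVP//B3LYP-D3(BJ)/def2-SVP in the gas phase, energies are told in electronic energy and a barrier is measured from the reactant at its lowest located minimum, save where something else is named. The climb to it comes out as a barrier that comes to 45.7 kcal/mol in electronic energy above the reactant at its lowest located minimum at ωB97M-V/def2-TZVP//B3LYP-D3(BJ)/def2-SVP in the gas phase. The blind forecast of 45.0 kcal/mol for the barrier in electronic energy above the reactant at its lowest located minimum at ωB97M-V/def2-TZVP//B3LYP-D3(BJ)/def2-SVP in the gas phase was 0.7 kcal/mol too low, which counts as a hit.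

Does the number stay put when the kind of energy changes? The next kind brings a barrier that comes to 41.5 kcal/mol in electronic energy with zero-point energy above the reactant at its lowest located minimum at ωB97M-V/def2-TZVP//B3LYP-D3(BJ)/def2-SVP in the gas phase. Beyond it stands a barrier that comes to 41.5 kcal/mol in enthalpy above the reactant at its lowest located minimum at ωB97M-V/def2-TZVP//B3LYP-D3(BJ)/def2-SVP in the gas phase. The calculation then arrives at a barrier that comes to 41.4 kcal/mol in free energy (harmonic, 1 atm) above the reactant at its lowest located minimum at ωB97M-V/def2-TZVP//B3LYP-D3(BJ)/def2-SVP in the gas phase.

What of the soft vibrations? The treatment of low modes after Grimme gives each vibration an entropy between that of a harmonic oscillator and that of a free rotor, the closer to the rotor the softer the vibration, and it leaves zero-point energy and enthalpy harmonic. That treatment brings a barrier that comes to 41.5 kcal/mol in free energy (low modes after Grimme, 1 atm) above the reactant at its lowest located minimum at ωB97M-V/def2-TZVP//B3LYP-D3(BJ)/def2-SVP in the gas phase.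

Does the standard state matter? The harmonic count then stands at a barrier that comes to 41.4 kcal/mol in free energy (harmonic, 1 M) above the reactant at its lowest located minimum at ωB97M-V/def2-TZVP//B3LYP-D3(BJ)/def2-SVP in the gas phase. The Grimme count stands at a barrier that comes to 41.5 kcal/mol in free energy (low modes after Grimme, 1 M) above the reactant at its lowest located minimum at ωB97M-V/def2-TZVP//B3LYP-D3(BJ)/def2-SVP in the gas phase.

From where is the climb counted? The minimum at the reactant end of the path is a starting point of its own, and from it the calculation reaches a barrier that comes to 46.5 kcal/mol in electronic energy above the minimum at the reactant end of the path at ωB97M-V/def2-TZVP//B3LYP-D3(BJ)/def2-SVP in the gas phase.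

Where does the step lead? The path ends with a 0.0 kcal/mol reaction energy in electronic energy between the minima at the two ends of the path at B3LYP-D3(BJ)/def2-SVP in the gas phase. It also ends with a 4.2 kcal/mol reaction energy in electronic energy between the minima at the two ends of the path at ωB97M-V/def2-TZVP//B3LYP-D3(BJ)/def2-SVP in the gas phase. Separating the products gives a 12.2 kcal/mol reaction energy in electronic energy between the separate, relaxed molecules of the two sides at ωB97M-V/def2-TZVP//B3LYP-D3(BJ)/def2-SVP in the gas phase. The blind forecast of 14.0 kcal/mol for the reaction energy in electronic energy between the separate, relaxed molecules of the two sides at ωB97M-V/def2-TZVP//B3LYP-D3(BJ)/def2-SVP in the gas phase was 1.8 kcal/mol too high, which counts as a hit.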